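`COC(=O)C[C:2]1=[C:8](C)[CH2:4]N(C)[CH2:9]1`

Three bonds concern us on this board: H4-C4 and C9-H9 have to break, and H4-H9 has to form, in the reaction `COC(=O)C[C:2]1=[C:8](C)[CH2:4]N(C)[CH2:9]1>>COC(=O)C[c:2]1[c:8](C)[cH:4]n(C)[cH:9]1.[H][H]`. As drawn, from left to right, this step is a loss of dihydrogen from a five-membered ring (a 1,4-elimination across the ring). Let us read the ring atom by atom. In the reactant the five-membered ring runs from C2 to C8, on to C4, through the nitrogen to C9 and back to C2. The nitrogen carries a methyl group, C8 carries another methyl group, and C2 carries the side chain that ends in the methyl ester. C2 and C8 share the one double bond of the ring as drawn. C4 and C9 are the two ring carbons bound to the nitrogen, and each holds two hydrogens: H4 on C4 and H9 on C9 are the ones we follow. On the product side C4 and C9 keep one hydrogen each, and H4 and H9 leave as dihydrogen, `[H][H]`. When we speak of how the bonds change, bond orders are Wiberg bond orders in the IAO basis. In a Kekulé drawing of the ring product, C4-C8 and C2-C9 gain double-bond character, and C8-C2 drops to a single bond.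

Energies come next on the board, and barriers are counted from the minimum at the reactant end of the path; unless something else is named they are given in electronic energy, in the gas phase, at B3LYP-D3(BJ)/def2-SVP. Where does the transition state lie? 35% of the stretch of the path in which the bonds change lies before the transition state. How high does it stand? The climb comes out as a barrier of 46.0 kcal/mol in electronic energy above the minimum at the reactant end of the path at B3LYP-D3(BJ)/def2-SVP in the gas phase. Beside that number we write a barrier of 48.5 kcal/mol in electronic energy above the minimum at the reactant end of the path at ωB97M-V/def2-TZVP//B3LYP-D3(BJ)/def2-SVP in the gas phase. And how far have the bonds changed at the saddle point? At the transition state the three forming and breaking bonds stand, on average, at 45% of their change in bond order; under 40% counts as early and over 60% as late, so it is central; the per cent of the stretch measures something else, the place on the way. The path has a single stage.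

Do H4-C4 and C9-H9 change together, or one after the other? Along the path H4-C4 and C9-H9 change together. For the saddle point itself, at the transition state, H4-C4 and C9-H9 are about equally far along. What about H4-H9 and the two bonds that break? Along the path H4-C4 and H4-H9 change together, and along the path C9-H9 and H4-H9 change together.

Now we walk the path and keep our eyes on H4 and H9, the two atoms that have to end up bonded to each other. For these two and their carbons C4 and C9, at 49% of the stretch of the path in which the bonds change the electronic energy at B3LYP-D3(BJ)/def2-SVP in the gas phase is 41.5 kcal/mol above the minimum at the reactant end of the path, with H4-H9 at 0.91 Å (bond order 0.64), H4-C4 at 1.65 Å (0.27), C9-H9 at 1.65 Å (0.27). Then we return to the same three bonds, H4-H9, H4-C4 and C9-H9, and at 98% of that stretch the energy is 15.8 kcal/mol, with H4-H9 at 0.78 Å (bond order 0.93), H4-C4 at 2.14 Å (0.05), C9-H9 at 2.15 Å (0.04). The path goes on beyond the point at 98% of that stretch: the energy there is still 11.7 kcal/mol above the minimum at the product end of the path. The calculation finds a reaction energy of 4.1 kcal/mol in electronic energy between the minima at the two ends of the path at B3LYP-D3(BJ)/def2-SVP in the gas phase.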